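Notes to self on a fork that begins at one pair of reactants. The hydrogen donor is propene, `[CH2:6]=[CH:4][CH3:9]`; the acceptor is `C#C[C:5](=[CH2:3])C`. In the acceptor the double bond C5-C3 has a bare methylene end, C3, while C5 carries a methyl group and an ethynyl group. In propene the middle carbon C4 carries H4 and sits between a methyl carbon, C9, and a terminal vinylic methylene carbon, C6.

Both channels hand two hydrogens from propene to the acceptor double bond and give the same hydrogenated product, `C#C[CH:5](C)[CH3:3]`. In both, C4-H4 breaks and C5-H4 forms, and C5-C3 drops to a single bond. The fork lies in the second hydrogen. Channel 1, `C=[CH:4][CH3:9].C#C[C:5](C)=[CH2:3]>>C=[C:4]=[CH2:9].C#C[CH:5](C)[CH3:3]`, takes H9 from the methyl carbon: C9-H9 breaks, H9-C3 forms, C9-C4 rises to a double bond, and the three-carbon product is `C=C=C`. Channel 2, `C[CH:4]=[CH2:6].C#C[C:5](C)=[CH2:3]>>C[C:4]#[CH:6].C#C[CH:5](C)[CH3:3]`, takes H6 from the vinylic end: C6-H6 breaks, H6-C3 forms, C6-C4 rises to a triple bond, and the three-carbon product is `C#CC`. In each transition state the reacting atoms form a ring of six atoms.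

What would one expect from the drawings alone? The forecaster reasoned that the shared bond changes should cancel between the channels. It reasoned that the hydrogen on the methyl carbon, next to the double bond, would be the weakest one in propene, since the carbon left behind could lean on the adjacent pi bond. The forecaster thought the vinylic hydrogen would be bound much more strongly, with no comparable help while it leaves. It also argued that a developing triple bond would push its carbons toward linearity, and that the developing allene would tolerate a bent arrangement. The forecaster judged that the two product sides would differ too slightly to change the ranking. The forecaster expected that channel 1 would have the markedly lower barrier.

Conventions before any energy: the level is B3LYP-D3/TZVP in the gas phase and the energies are given in electronic energy, unless something else is named; a barrier is counted from the separate reactants, each as the data set optimised it on its own. The energies are the RGD1 data set's own, at B3LYP-D3/TZVP; the set assigned each saddle point to its reaction with a trained classifier and reports no path followed from any of them at a DFT level; bond orders and charges are ours, at B3LYP-D3(BJ)/def2-SVP on the data set's geometries. On the ranking of the two barriers: the blind forecast that channel 1 would have the lower barrier holds: the barrier in electronic energy at B3LYP-D3/TZVP in the gas phase (above the separate reactants, each as the data set optimised it on its own) on channel 2, 58.2 kcal/mol, is higher than that on channel 1, 56.4 kcal/mol. As for the size of the gap, the blind forecast of 9.0 kcal/mol for the gap by which channel 1 would lie below the other, both barriers taken in electronic energy at B3LYP-D3/TZVP in the gas phase (above the separate reactants, each as the data set optimised it on its own), came out 7.2 kcal/mol too large. Stated directly, the barrier in electronic energy at B3LYP-D3/TZVP in the gas phase (above the separate reactants, each as the data set optimised it on its own) of channel 2 lies 1.8 kcal/mol above that of channel 1. The computed verdict is this: channel 1 and channel 2 lie too close to name a winner.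

For the product sides, the reaction energy in electronic energy at B3LYP-D3/TZVP in the gas phase (between the molecules of the two sides, each as the data set optimised it on its own) on channel 1, 12.7 kcal/mol, is lower than that on channel 2, 14.5 kcal/mol.

Now the saddle points themselves. A note on definitions: the bond orders are of Wiberg's kind, in the IAO basis and the charges are IAO charges, at B3LYP-D3(BJ)/def2-SVP on the data set's geometries. The transition state is central in both channels.

Channel 1, the hydrogen going to the methylene end: H9-C3 stands at 70% of its change in bond order at the transition state of channel 1, and C9-H9 stands at 70% of its change in bond order. The other hydrogen of channel 1: C5-H4 stands at 36% of its change in bond order, and C4-H4 stands at 38% of its change in bond order. Setting the two transfers side by side, at the transition state of channel 1, H9-C3 is further along than C5-H4, and C9-H9 is further along than C4-H4 at the transition state of channel 1.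

Channel 2, same questions. For H6: H6-C3 stands at 63% of its change in bond order at the transition state of channel 2, and C6-H6 stands at 64% of its change in bond order. For H4 in channel 2: C5-H4 stands at 45% of its change in bond order, and C4-H4 stands at 48% of its change in bond order. Between the two forming bonds, at the transition state of channel 2, H6-C3 is further along than C5-H4.

What differs between the two saddle points in the shared H4 transfer? On the forming side, the share of its change in bond order that C5-H4 has made at the transition state of channel 2, 45%, is larger than that at the transition state of channel 1, 36%. On the breaking side, the share of its change in bond order that C4-H4 has made at the transition state of channel 1, 38%, is smaller than that at the transition state of channel 2, 48%.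

Charges come next. The two channels are about the same in the charge on C4, the charge on H4, the charge on C5 and the charge on C3, all at the transition state. The atoms that are particular to each channel are the second hydrogen and the carbon it leaves. The population analysis has 0.13 e on H9 at the transition state of channel 1 and -0.34 e on C9. The counterpart atoms carry 0.13 e on H6 at the transition state of channel 2 and -0.26 e on C6. A second calculation, at the more reliable ωB97M-V/def2-TZVP//B3LYP-D3(BJ)/def2-SVP and with each molecule at its lowest located minimum, gives barriers of 60.4 kcal/mol in place of 58.2 kcal/mol and 61.6 kcal/mol in place of 56.4 kcal/mol. By those values the one that had 58.2 kcal/mol has the lower barrier, the reverse of the order found above.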